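Begin at the reactant end of the path, with no bond yet changed, and look at what you have on the board: `C[C:4]#[N+:8][S-:5].C/[N:7]=[CH:9]/CCC#N>>C[C:4]1=[N:8][S:5][N:7](C)[C@H:9]1CCC#N`. Take the left-hand molecule. C4 carries a methyl group and is drawn with a triple bond to N8; N8 carries a formal positive charge and is bonded to S5, which carries a formal negative charge. Now the second molecule. N7 carries a methyl group and is joined by a double bond to C9, and C9 carries one hydrogen and a chain of two methylene groups ending in a cyano group.

What kind of step do you have here? The step drawn here, read from left to right, is a 1,3-dipolar cycloaddition of a nitrile sulfide to an imine. This way round is one of two ways in which these two partners could add; calculation alone does not settle which way such partners take in an experiment.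

Compare the two sides of the drawing. You can see which atoms meet: C4 of the left-hand molecule meets C9 of the other, and S5 meets N7. Two bonds form, C4-C9 and S5-N7. C9-N7 drops to a single bond, and C4-N8, drawn triple on the left, is drawn double on the right. On the right-hand side, C4 keeps its methyl group and N7 keeps its methyl group. Follow the ring round in the molecule on the right: it has five members, a carbon, a nitrogen, a sulfur, a second nitrogen and a second carbon.

Fix two conventions now. Unless the sentence names something else, read every energy as electronic energy at B3LYP-D3(BJ)/def2-SVP in the gas phase and every barrier as measured from the complex of the two partners. By bond order is meant the Wiberg bond order in the IAO basis.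

Put your eye on the gap between C4 and C9 and on the gap between S5 and N7. 26% into the stretch of the path in which the bonds change, the electronic energy at B3LYP-D3(BJ)/def2-SVP in the gas phase stands at 18.8 kcal/mol above the complex of the two partners; C4-C9 is 2.29 Å long (bond order 0.19), S5-N7 is 2.67 Å long (0.16).

Where does the transition state lie? 41% of the stretch of the path in which the bonds change lies before the transition state.

How high does it stand? The calculation finds a barrier that comes to 21.3 kcal/mol above the complex of the two partners, in electronic energy at B3LYP-D3(BJ)/def2-SVP in the gas phase. Beside that stands a barrier that comes to 25.0 kcal/mol above the complex of the two partners, in electronic energy at ωB97M-V/def2-TZVP//B3LYP-D3(BJ)/def2-SVP in the gas phase.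

Does that make it early or late? Early or late is judged here by the bond orders: on average the two forming bonds have come 37% of their way at the transition state (early under 40%, late over 60%), which makes it early; the place on the way, in per cent of the stretch, is a second measure. The path runs in one stage.

Go on along the path and return to C4-C9 and S5-N7. 99% into the stretch of the path in which the bonds change, the electronic energy at B3LYP-D3(BJ)/def2-SVP in the gas phase stands at 8.4 kcal/mol below the complex of the two partners; C4-C9 is 1.55 Å long (bond order 0.95), S5-N7 is 1.99 Å long (0.83). At 99% of that stretch the path is not yet at its end: the energy there lies 7.0 kcal/mol above the minimum at the product end of the path. The calculation gives a reaction energy that comes to -15.4 kcal/mol between the minima at the two ends of the path, in electronic energy at B3LYP-D3(BJ)/def2-SVP in the gas phase. With the geometries unchanged, a better level, ωB97M-V/def2-TZVP, gives this step a reaction energy of -25.7 kcal/mol.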